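The question is how far along its path the saddle point of the step `C[SiH:2](C)[CH2:7][C:9](c1ccccc1)=[O:5]>>C[SiH:2](C)[O:5][C:9](c1ccccc1)=[CH2:7]` lies, and where that stands among steps of its class. Si2-O5 forms as the one bond to be made. Si2-C7 breaks as the one bond to be undone. In the same step C7-C9 rises to a double bond and C9-O5 drops to a single bond. The step drawn here, read from left to right, is a 1,3-shift of a silyl group from carbon to oxygen. The reactant is a ketone. Its carbonyl carbon C9 is doubly bonded to O5 and also carries a phenyl ring and the methylene carbon C7. C7 carries two hydrogens, and its remaining bond goes to the silicon atom Si2. Si2 bears two methyl groups and one hydrogen, and this dimethylsilyl group stands on the carbon next to the carbonyl carbon. The product is a silyl enol ether. Si2 now stands on O5 and keeps its two methyl groups and its hydrogen. O5 is singly bonded to Si2 and to C9. C9 keeps the phenyl ring and is doubly bonded to C7, and C7 is now a methylene end with its two hydrogens. Four labelled atoms take part, and in the reactant they form the chain Si2, C7, C9, O5, with the double bond at its oxygen end. The two ends of that chain, Si2 and O5, are the atoms that meet in the new bond. The group that moves is the silicon with its three substituents, and both methyl carbons and the hydrogen on Si2 keep their bonds to silicon throughout. The phenyl ring stands on C9 on both sides of the arrow. C7 bears its two hydrogens on both sides as well. In the reactant O5 is bonded to C9 alone. Both species are neutral, with no formal charge on any atom, and the two are isomers: one molecule goes in, and one comes out with the same atoms. How far have Si2-O5 and Si2-C7 come at the saddle point, and where does that place this step among its like? At B3LYP-D3(BJ)/def2-SVP in the gas phase: electronic energies, counted from the minimum at the reactant end of the path; a bond's progress is the share made of its change in Wiberg bond order between the path's two ends. 31.9 kcal/mol is the barrier, -5.8 kcal/mol the reaction energy. At the saddle point Si2-O5 measures 1.95 Å (bond order 0.41) and Si2-C7 measures 2.28 Å (bond order 0.38). 54%: so far, on the mean, the two forming and breaking bonds have come at the saddle point; over 56 steps of the class, computed alike, the median is 54%, and the middle eight tenths run from 52% to 55%: this step lies at that median. Cut in two at their median reaction energy, -7.7 kcal/mol, these steps stand so: the more downhill half has its saddle points at a median of 54%, the other half at 54%: within a point of each other: in this class the two halves do not part; this step is of the less downhill half. Three classes computed alike, in the order of their median reaction energies, each with that median and with the median of how far the bonds have come at its saddle points: a retro-Diels-Alder loss of dinitrogen from the bicyclic adduct of an azine and an alkene, 208 steps: -35.3 kcal/mol, 39%; this step's class, 56 steps: -7.7 kcal/mol, 54%; a loss of dihydrogen from a cyclohexa-1,4-diene to an arene, 82 steps: -2.6 kcal/mol, 48%. On a next step of this step's class allow for 2 points to either side of the class's median: eight of ten or more of its steps lie within that.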